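Exam question: in `COC(=O)[C:1]1=[C:6](c2cc(F)cc(F)c2)[CH2:7][C:4](=[O:2])[CH2:5]1>>COC(=O)[C:1]([C:6](c1cc(F)cc(F)c1)=[CH2:7])=[CH2:5].[C-:4]#[O+:2]`, which bonds break, what becomes of the atoms at those bonds, and what barrier does the step carry? The step drawn here, read from left to right, is a cheletropic loss of carbon monoxide from a cyclic ketone to a diene. Answer: C7-C4 and C5-C4 are the two bonds that have to break, and no two atoms that are unbonded in the reactant are bonded in the products. The reactant `COC(=O)[C:1]1=[C:6](c2cc(F)cc(F)c2)[CH2:7][C:4](=[O:2])[CH2:5]1` is a ketone with a ring of five carbon atoms, running C1, C6, C7, C4, C5. C4 is the carbonyl carbon, doubly bonded to O2, and its two ring neighbours C7 and C5 are methylene carbons. C6 and C1, the other two ring atoms, are joined by a double bond. C1 bears a methyl ester group, attached through the ester's carbonyl carbon, and C6 bears a phenyl ring with fluorine at both meta positions. With C7-C4 and C5-C4 broken, the ring is open and C4 departs with O2 as carbon monoxide `[C-:4]#[O+:2]`. C4-O2, a double bond in the ketone, is a triple bond there, with a formal negative charge on C4 and a formal positive charge on O2. In the open-chain diene `[CH2:5]=[C:1]([C:6](=[CH2:7])c1cc(F)cc(F)c1)C(=O)OC`, C7-C6 rises to a double bond, C1-C5 rises to a double bond, and C6-C1 drops to a single bond linking the two. C7 and C5 are now terminal methylene carbons, each bonded to one other carbon. The two barriers are taken from the reactant at its lowest located minimum; one level serves throughout, B3LYP-D3(BJ)/def2-SVP, for geometries and harmonic frequencies too; free energies are for an ideal gas at 1 atm, 298.15 K; in this class one molecule passes through the saddle point. A free energy of activation holds more than the electronic barrier: the changes in zero-point energy and thermal enthalpy, and the entropy change times minus the temperature. A correction of -2.7 kcal/mol leads from this step's barrier of 54.1 kcal/mol in electronic energy to 51.4 kcal/mol in free energy. The entropy term alone comes to -0.6 kcal/mol: a single molecule keeps its translation and nearly all its rotation on the way to the saddle point. Over 386 counted steps of the class: a median correction of -3.0 kcal/mol, -3.6 kcal/mol to -2.4 kcal/mol for four in five; this step's correction lies inside that range. An estimate for a further step of the class: its electronic barrier with 3.0 kcal/mol taken off, give or take 0.6 kcal/mol; at least four counted steps in five bear that out. 54.1 kcal/mol less 3.0 kcal/mol leaves 51.1 kcal/mol; computed: 51.4 kcal/mol; the gap, 0.3 kcal/mol, lies inside the margin.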